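`CC[C:10](=[C:3]=[O:4])[C:8](C)=[O:2].CO[C:9]#[CH:6]>>CC[c:10]1[c:3](=[O:4])[cH:6][c:9](OC)[o:2][c:8]1C`

`CC[C:10](=[C:3]=[O:4])[C:8](C)=[O:2].C[C:9]#[CH:6]>>CC[c:10]1[c:3](=[O:4])[cH:6][c:9](C)[o:2][c:8]1C`

The two reactions drawn here belong to one class: read from left to right, each is a [4+2] cycloaddition of an alpha-oxoketene with an alkyne to a 4H-pyran-4-one.

The single change between the two drawings is the group on C9 of the alkyne: a methoxy group in the methoxy member, a methyl group in the methyl member. C9 is itself a reacting atom, so the varied group sits on an atom that gains a bond. The other partner is the same in both members. Its ketene carbon C3 bears O4 and is double-bonded to C10; C10 also carries an ethyl group and an acetyl group, whose carbonyl is C8 and O2. The alkyne is terminal, with a hydrogen on C6. Two bonds form in each member: O2-C9, which joins the acetyl oxygen to the substituted alkyne carbon, and C3-C6, which joins the ketene carbon to the terminal alkyne carbon. No bond breaks outright as drawn. C10-C3 drops to a single bond, O2-C8 drops to a single bond, C8-C10 rises to a double bond, and the triple bond C9-C6 becomes a double bond.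

Each product is a six-membered ring with one ring oxygen and a ring carbonyl. O2 links C8 and C9, C3 carries O4, the ethyl group stands on C10 and a methyl group on C8. The methoxy member's product has its methoxy group on C9, and the methyl member's product has its methyl group there.

Both kinds of energy rest on the geometries computed at B3LYP-D3(BJ)/def2-SVP, and the harmonic frequencies are computed there too; no lower barrier is named where the two lie within 1.0 kcal/mol; for either member a barrier is the height above the separated molecules; the numbers compared are barriers at B3LYP-D3(BJ)/def2-SVP in the gas phase; for the free energies every molecule counts as an ideal gas at 1 atm and 298.15 K; two freely moving molecules have become one body at the saddle point, which trades translation and rotation for vibration, and the free energy counts this trade where the electronic energy does not.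

The methoxy member's barrier stands at 7.2 kcal/mol and the methyl member's at 16.0 kcal/mol in electronic energy; between the two lies a gap of 8.8 kcal/mol, the methoxy member being the lower.

The methoxy member comes to a barrier of 20.9 kcal/mol in free energy, the methyl member to one of 28.7 kcal/mol; the methoxy member's is the lower by 7.8 kcal/mol.

The methoxy member's barrier moves by +13.7 kcal/mol from electronic energy to free energy, the methyl member's by +12.7 kcal/mol; with its sign, as the methyl member's barrier less the methoxy member's, the gap reads +8.8 kcal/mol and then +7.8 kcal/mol: a move of 1.0 kcal/mol.

Over 299 counted pairs, made of 216 reactions of this class, the same change of the kind of energy moves a barrier by 12.7 kcal/mol in the median and a pair's gap by 0.5 kcal/mol, sizes without sign; eight of ten gaps move by 0.8 kcal/mol or less; of the 196 pairs whose gap is called in electronic energy, the order in free energy is the same in 170, the reverse in none and too close to call in 26; this pair is one of those counted.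

As for a further pair of this class, what the gap is in electronic energy serves as the estimate in free energy, and eight of ten stay within 0.8 kcal/mol of that; a single barrier is another matter: its median move, 12.7 kcal/mol, is at least twice the gap's, 0.5 kcal/mol; the 0.8 kcal/mol comes from the spread of the gaps' moves and says nothing of the error of the harmonic treatment.

The gap of this pair moves by 1.0 kcal/mol, which lies beyond the 0.8 kcal/mol that covers eight cases of ten; and the order stands: the lower barrier is the methoxy member's in electronic energy and in free energy.

How often such an estimate holds was counted on some computed cases of the class; for further cases it may hold less often.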